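`COC(=O)[C:3](=[CH2:1])/[CH:5]=[CH:9]/COC/[CH:4]=[CH:8]/C`

We begin with what sits on the reacting carbons. C3 carries the ester group and stands next to the methylene end C1. C5 is a plain alkene carbon between C3 and C9. C9 carries the ether tether, a chain of methylene, oxygen and methylene that runs on to C4. C8, next to C4, carries a methyl group. Let us write the whole step on the board: `COC(=O)[C:3](=[CH2:1])/[CH:5]=[CH:9]/COC/[CH:4]=[CH:8]/C>>COC(=O)[C:3]1=[CH:5][C@@H:9]2COC[C@H:4]2[C@H:8](C)[CH2:1]1`

The step drawn here, read from left to right, is an intramolecular Diels-Alder reaction.

Two bonds form, C1-C8 and C9-C4. C3-C5 rises to a double bond. C1-C3, C5-C9 and C8-C4 each drop to a single bond.

Before we open the calculation, we recall how a forecaster reasoned from these structures alone. The forecaster reasoned that the short tether would force C9 and C4 close well before C1 could reach C8. It expected the methyl group on C8 to resist the closing of C1-C8. So C9-C4 should be clearly ahead of C1-C8 at the transition state. Both bonds would still be partly formed, and the path would run in a single stage with no intermediate. The forecaster judged that the ester group on C3 would activate the diene moderately and that the alkene of C4 and C8 would stay unactivated. The forecaster guessed a barrier height from that pairing. That barrier should be eased by the tether and raised by the trans ring fusion. The forecaster expected a central transition state, since neither the reaction energy nor polarity should shift it.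

Now we walk along the path. Unless something else is named, an energy here is an electronic energy at B3LYP-D3(BJ)/def2-SVP in the gas phase, and a barrier is counted from the minimum at the reactant end of the path. One more convention for the board: by bond order is meant the Wiberg bond order in the IAO basis.

We keep our eyes on C1-C8 and C9-C4. 2% into the stretch of the path in which the bonds change, the electronic energy at B3LYP-D3(BJ)/def2-SVP in the gas phase stands at 9.7 kcal/mol above the minimum at the reactant end of the path; C1-C8 is 2.81 Å long (bond order 0.05), C9-C4 is 2.62 Å long (0.06).

Where does the transition state lie? The transition state comes at 43% of the stretch of the path in which the bonds change. The blind forecast that the transition state would be central does not hold: judged by how far the bond changes have come, the transition state is early.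

How high is that saddle point? We arrive at a barrier of 17.7 kcal/mol in electronic energy above the minimum at the reactant end of the path at B3LYP-D3(BJ)/def2-SVP in the gas phase. Beside it stands a barrier of 22.8 kcal/mol in electronic energy above the minimum at the reactant end of the path at ωB97M-V/def2-TZVP//B3LYP-D3(BJ)/def2-SVP in the gas phase. On the height of the climb, the blind forecast of 23.0 kcal/mol for the barrier in electronic energy above the minimum at the reactant end of the path at B3LYP-D3(BJ)/def2-SVP in the gas phase was 5.3 kcal/mol too high.

Do C1-C8 and C9-C4 change together or one after the other? The blind forecast that C9-C4 would change before C1-C8 along the path does not hold: along the path C1-C8 and C9-C4 change together. At the transition state, C1-C8 and C9-C4 are about equally far along. The blind forecast that the path would run in one stage holds: the path runs in one stage.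

We look once again at C1-C8 and C9-C4. 50% into the stretch of the path in which the bonds change, the electronic energy at B3LYP-D3(BJ)/def2-SVP in the gas phase stands at 17.1 kcal/mol above the minimum at the reactant end of the path; C1-C8 is 2.23 Å long (bond order 0.43), C9-C4 is 2.17 Å long (0.39).

At 50% of that stretch the path is not yet at its end: the energy there lies 55.2 kcal/mol above the minimum at the product end of the path. The calculation gives a reaction energy in electronic energy between the minima at the two ends of the path at B3LYP-D3(BJ)/def2-SVP in the gas phase that comes to -38.1 kcal/mol.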